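Read as drawn, the step `[H]/N=C\[C:9](=C)[C:4](=[CH2:6])[NH2:8]>>[H]/N=C\[C:9](=C)[CH2:6][C-:4]=[NH2+:8]` places an amino group, N8, and a methylene end, C6, on C4, and C9 is the third neighbour of C4. By its class are meant the steps of two public data sets, computed anew, that share its pattern of bonds formed, broken and changed in order between the same elements. The reactant is an open-chain, uncharged diene of four carbons: C6 is doubly bonded to C4, C4 is singly bonded to C9, and C9 is doubly bonded to a methylene carbon that carries no label. C9 also carries an imine group, whose carbon and nitrogen bear one hydrogen each. No bond of that imine group stands among those that change, and the double bond from C9 to its methylene carbon is drawn in both structures. Reactant and product are isomers: the atoms are the same, and their connections differ. Four bonds change among the four labelled atoms. C4-C9 breaks, and C9-C6 forms as a new bond, so C9, with its imine group and its methylene carbon, passes from C4 to the neighbouring carbon C6. In the same step, C4-C6 drops to a single bond and C4-N8 rises to a double bond. At the saddle point, C4, C6 and C9 form a three-membered ring, and C4-N8 lies outside it. No hydrogen changes its place: the two on C6 and the two on N8 are drawn on both sides. In the product, C6 is a methylene link between C9 and C4, C4 has two neighbours, C6 and N8, with no hydrogen and a formal negative charge, and N8 bears a formal positive charge. Counted from the minimum at the reactant end of the path: electronic energies, gas phase, geometries from B3LYP-D3(BJ)/def2-SVP throughout. This step's barrier is 64.4 kcal/mol at B3LYP/def2-SVP and 64.9 kcal/mol at B3LYP-D3(BJ)/def2-SVP: it moves by +0.5 kcal/mol. Eight of ten of the 116 steps of its class computed alike show a move between -0.6 kcal/mol and +0.3 kcal/mol, with a median of -0.1 kcal/mol: this step lies over the upper end of that span. Between B3LYP/def2-SVP and B3LYP-D3(BJ)/def2-SVP the class's median move is small, -0.1 kcal/mol: on a next step of this class computed alike it is the allowance that counts: 0.5 kcal/mol around the barrier at B3LYP/def2-SVP with the median added, as in eight of ten or more of these steps. This step's own sum, 64.3 kcal/mol, misses its barrier at B3LYP-D3(BJ)/def2-SVP by 0.6 kcal/mol: more than the allowance; with nothing added the two barriers lie 0.5 kcal/mol apart; this step is itself among the 116 steps counted.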